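`O=[C:2]=[CH:4]Br.CC[CH:5]=[O:7]>>CC[C@@H:5]1[C@@H:4](Br)[C:2](=O)[O:7]1`

`O=[C:2]=[CH:4]F.CC[CH:5]=[O:7]>>CC[C@@H:5]1[C@@H:4](F)[C:2](=O)[O:7]1`

Each of the two reactions drawn here, read from left to right, is a [2+2] cycloaddition of a ketene with a carbonyl compound to a beta-lactone.

The single change between the two structures is the halogen on C4 of the ketene: the bromo member carries bromine there, the fluoro member fluorine. C4 is itself a reacting atom, so the halogen stands directly on an atom that takes up a new bond. In each ketene, C2 is the central carbon, double-bonded to C4 and to an oxygen atom, and C4 also bears one hydrogen. The partner in both members is propanal, whose carbonyl group is C5 and O7, with an ethyl group on C5. In both reactions, C4-C5 forms and C2-O7 forms. C4-C2 drops to a single bond, and C5-O7 drops to a single bond. Each product has a four-membered ring. That ring holds C2, C4, C5 and O7, with the halogen on C4, the ethyl group on C5 and a carbonyl group at C2.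

All barriers here are electronic energies from one level, B3LYP-D3(BJ)/def2-SVP; no lower barrier is named where the two lie within 1.0 kcal/mol; a barrier means, for both members, the height above the separated molecules; the energies in both media rest on the geometries optimised in the gas phase.

In the gas phase the calculation gives 14.5 kcal/mol for the bromo member and 8.3 kcal/mol for the fluoro member, a gap of 6.2 kcal/mol with the fluoro member as the lower.

For the bromo member the barrier in a conductor-like polarizable continuum model of toluene is 14.0 kcal/mol, for the fluoro member it is 8.3 kcal/mol, a gap of 5.7 kcal/mol with the fluoro member as the lower.

Set against the gas phase, the conductor-like model of toluene moves the bromo member's barrier by -0.5 kcal/mol and the fluoro member's by 0.0 kcal/mol; with its sign, as the fluoro member's barrier less the bromo member's, the gap reads -6.2 kcal/mol and then -5.7 kcal/mol: a move of 0.5 kcal/mol.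

Among 458 counted pairs that 356 reactions of the class form, a single barrier moves by a median of 0.5 kcal/mol, the gap of a pair by a median of 0.3 kcal/mol, signs left aside; eight of ten gaps stay within 0.7 kcal/mol; 335 of the pairs have a gap that is called in the gas phase: in the conductor-like model of toluene the order is kept in 318 of these, turned round in none and too close to call in 17; this pair is among those counted.

Where a further pair of the class comes in, take the gap in the gas phase as the estimate of the gap in the conductor-like model of toluene, usually to within 0.7 kcal/mol; against a gap's 0.3 kcal/mol, a barrier's own median move is 0.5 kcal/mol: more, but not twice as much; these numbers are on the change of medium alone, not on how true the continuum model is.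

Worked on this pair: a move of 0.5 kcal/mol, within the allowance of 0.7 kcal/mol; and the order stands: the lower barrier is the fluoro member's in the gas phase and in the conductor-like model of toluene.

How often such an estimate holds was counted on some computed cases of the class; for further cases it may hold less often.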